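Let us put the step on the board and take it slowly: `COC(=O)C[C:2]#[C:8][CH2:3][O:9][S:5]C(C)(C)C>>COC(=O)C[C:2](=[C:8]=[CH2:3])[S@@:5](C(C)(C)C)=[O:9]`.

The forecaster thought about the bonds traded across this arrow, and it judged the driving force to be strong. To the forecaster, a weak sulfur-oxygen single bond and a carbon-oxygen single bond would give way to a very strong sulfur-oxygen double bond and a carbon-sulfur bond. The forecaster argued that turning the alkyne into an allene should cost little.

Before we follow that reasoning further, we should read the labels together. On the left, S5 carries the tert-butyl group and is bonded to O9. O9 is bonded to the methylene carbon C3, and C3 stands on the triple bond between C8 and C2. C2 carries the methylene group that leads to the methyl ester. Going across the arrow, C2-S5 forms and C3-O9 breaks in the same step. C8-C3 rises to a double bond, C2-C8 drops to a double bond, and O9-S5 gains double-bond character.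

The step drawn here, read from left to right, is a [2,3]-sigmatropic rearrangement of a propargylic sulfenate to an allenyl sulfoxide.

Back to the forecaster at the board. The forecaster concluded that the step should be clearly exothermic. The forecaster inferred that the transition state would be early, with C2-S5 still long and C3-O9 only modestly stretched. The forecaster pictured sulfur as large and polarizable, so that real bonding to C2 would begin at a long distance. The forecaster thought that the carbon-oxygen bond would need only a moderate stretch before the electrons were committed. The forecaster judged that the shift should be facile near room temperature, and it settled on a barrier to match. It expected the ester-bearing methylene group to make C2 somewhat more receptive and the barrier somewhat smaller.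

Now we turn to the calculation. The five atoms C2, C8, C3, O9 and S5 make up the ring at the transition state. The saddle point carries a single imaginary frequency of 380i cm-1, and along the path the bonds change in one stage.

What does that mode move? Of the stretching of the two forming and breaking bonds in the imaginary mode, C2-S5 makes up 10%, and of the stretching of the two forming and breaking bonds in the imaginary mode, C3-O9 makes up 90%.

Take the new carbon-sulfur contact. The optimised path ends with a C2-S5 distance of 1.85 Å at the product end of the path and passes through a C2-S5 distance of 2.22 Å at the transition state. The forecast of 2.40 Å for C2-S5 was 0.18 Å too long.

The carbon-oxygen bond is next on the board. For this bond the path opens with a C3-O9 distance of 1.44 Å at the reactant end of the path and reaches a C3-O9 distance of 1.82 Å at the transition state. The forecast of 1.95 Å for C3-O9 was 0.13 Å too long, which counts as a hit.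

Distances alone leave us wanting a measure of the bonding, so we define our terms. By bond order is meant the Wiberg bond order in the IAO basis, by charge the IAO charge, at B3LYP-D3(BJ)/def2-SVP. The two bonds that form and break stand at a C2-S5 bond order of 0.46 at the transition state and a C3-O9 bond order of 0.52. Around the rest of the ring we read a C8-C3 bond order of 1.39, an O9-S5 bond order of 1.09 and a C2-C8 bond order of 2.25.

Let us write the charges beside these. Sulfur carries a charge of 0.30 e on S5 at the reactant end of the path, and then a charge of 0.66 e on S5 at the transition state. Oxygen carries a charge of -0.51 e on O9 at the reactant end of the path, and then a charge of -0.64 e on O9 at the transition state.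

How far along the path does this saddle point stand? C2-S5 has covered 57% of the way to its product bond order, and C3-O9 has covered 45% of the way to its product bond order. The two forming and breaking bonds have made 51% of their change in bond order on average, and the structure has a synchronicity of 0.88 at the transition state. The blind forecast that the transition state would be early does not hold: the saddle point is central.

That leaves the energy, and we fix our convention for it here. Unless something else is named, an energy here is an electronic energy at ωB97M-V/def2-TZVP on geometries from B3LYP-D3(BJ)/def2-SVP in the gas phase and a barrier is counted from the reactant at its lowest located minimum. Over the whole step the calculation gives a reaction energy of -5.2 kcal/mol at ωB97M-V/def2-TZVP//B3LYP-D3(BJ)/def2-SVP in the gas phase, in electronic energy, between the reactant and the product, each at its lowest located minimum.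

How high is the climb to the saddle point? We write the values in a column, one functional and basis set after another. With the saddle point and the minima on both sides kept as optimised at B3LYP-D3(BJ)/def2-SVP, the barrier in electronic energy above the reactant at its lowest located minimum in the gas phase comes to 20.4 kcal/mol at B3LYP-D3(BJ)/def2-SVP, 18.7 kcal/mol at B3LYP-D3(BJ)/6-31G(d), 16.1 kcal/mol at B3LYP-D3(BJ)/def2-TZVP, 21.8 kcal/mol at ωB97X-D/def2-TZVP and 21.4 kcal/mol at ωB97M-V/def2-TZVP. The blind forecast of 19.0 kcal/mol for the barrier in electronic energy above the reactant at its lowest located minimum at ωB97M-V/def2-TZVP//B3LYP-D3(BJ)/def2-SVP in the gas phase was 2.4 kcal/mol too low.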